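Let us start with what all four paths share. On the board we have the same two molecules each time, the diene `ClC1=CCC=C1` and the aldehyde `C=C(Br)C=O`. We label the diene as `Cl[C:7]1=[CH:3]C[CH:5]=[CH:6]1`: chlorine sits on C7, C7 is double-bonded to C3, C5 is double-bonded to C6, and a methylene bridges C3 and C5 in the five-membered ring. We label the aldehyde as `O=C[C:4](Br)=[CH2:2]`: C4 carries the bromine and the aldehyde group, and C2 is the methylene end.

Every path changes the same old bonds. C7-C6 rises to a double bond. C3-C7 drops to a single bond, C6-C5 drops to a single bond, and C2-C4 drops to a single bond. At each transition state the reacting atoms form a ring of six atoms, and in all four transition states the aldehyde's carbonyl group is s-cis to the reacting C2-C4 double bond.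

Now the fork. Two new bonds form on every path, and the question is which atoms they join. On the para paths, C3-C2 forms and C5-C4 forms, as in `Cl[C:7]1=[CH:3]C[CH:5]=[CH:6]1.O=C[C:4](Br)=[CH2:2]>>O=C[C@@:4]1(Br)[C@H:5]2C[C@H:3]([C:7](Cl)=[CH:6]2)[CH2:2]1`. On the meta paths, C3-C4 forms and C5-C2 forms, as in `Cl[C:7]1=[CH:3]C[CH:5]=[CH:6]1.O=C[C:4](Br)=[CH2:2]>>O=C[C@@:4]1(Br)[C@@H:3]2C[C@@H:5]([CH:6]=[C:7]2Cl)[CH2:2]1`. Each of these two pairings then goes by two names, exo and endo, and that gives us four paths.

One note for the board: the bond orders are of Wiberg's kind, in the IAO basis, at B3LYP-D3(BJ)/def2-SVP. What do we want to know? How long are the two new bonds at each transition state, and which of them has come further? How high is each barrier? Does the para or meta pairing matter, and does the exo or endo name matter?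

Begin with exo para, whose product is `O=C[C@:4]1(Br)[CH2:2][C@@H:3]2C[C@H:5]1[CH:6]=[C:7]2Cl`. The optimised structure has C3-C2 at 1.99 Å and C5-C4 at 2.80 Å at the transition state of the exo para path. C3-C2 stands at 49% of its change in bond order, and C5-C4 stands at 15% of its change in bond order.

Endo meta comes next, with the product `O=C[C@:4]1(Br)[CH2:2][C@@H:5]2[CH:6]=[C:7](Cl)[C@H:3]1C2`. Its saddle point has C3-C4 at 2.75 Å and C5-C2 at 1.98 Å at the transition state of the endo meta path. C3-C4 stands at 17% of its change in bond order, and C5-C2 stands at 50% of its change in bond order.

Then we draw endo para, which leads to `O=C[C@:4]1(Br)[CH2:2][C@H:3]2C[C@@H:5]1[CH:6]=[C:7]2Cl`. In the calculation we find C3-C2 at 2.00 Å and C5-C4 at 2.77 Å at the transition state of the endo para path. C3-C2 stands at 49% of its change in bond order, and C5-C4 stands at 15% of its change in bond order.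

Exo meta completes the set, and its product is `O=C[C@:4]1(Br)[CH2:2][C@H:5]2[CH:6]=[C:7](Cl)[C@@H:3]1C2`. Here the computed structure has C3-C4 at 2.73 Å and C5-C2 at 1.98 Å at the transition state of the exo meta path. C3-C4 stands at 18% of its change in bond order, and C5-C2 stands at 51% of its change in bond order.

With four saddle points drawn, we can ask how high each one stands. Unless something else is named, an energy here is an electronic energy at ωB97M-V/def2-TZVP on geometries from B3LYP-D3(BJ)/def2-SVP in the gas phase, and a barrier is counted from the separated molecules. The four barriers line up like this: in rising order of the barrier in electronic energy above the separated molecules at ωB97M-V/def2-TZVP//B3LYP-D3(BJ)/def2-SVP in the gas phase: the exo para path, 10.2 kcal/mol, and the endo para path, 10.6 kcal/mol, about the same; the exo meta path, 12.1 kcal/mol, and the endo meta path, 12.4 kcal/mol, about the same.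

Let us put the two para paths side by side. The barrier in electronic energy above the separated molecules at ωB97M-V/def2-TZVP//B3LYP-D3(BJ)/def2-SVP in the gas phase of the exo para path and that of the endo para path lie 0.4 kcal/mol apart, which counts as about the same. The exo para path and the endo para path lie too close to name a winner.

Now we set the exo para path beside each meta path in turn. The barrier in electronic energy above the separated molecules at ωB97M-V/def2-TZVP//B3LYP-D3(BJ)/def2-SVP in the gas phase of the exo para path lies 1.9 kcal/mol below that of the exo meta path. The barrier in electronic energy above the separated molecules at ωB97M-V/def2-TZVP//B3LYP-D3(BJ)/def2-SVP in the gas phase of the endo meta path lies 2.2 kcal/mol above that of the exo para path. Across all four we have a range of 2.2 kcal/mol between the lowest and the highest value of the barrier in electronic energy above the separated molecules at ωB97M-V/def2-TZVP//B3LYP-D3(BJ)/def2-SVP in the gas phase in the series.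

Back to the bonds: which new bond has come further on each path? For the para pair, C3-C2 is further along than C5-C4 at the transition state of the exo para path, and at the transition state of the endo para path, C3-C2 is further along than C5-C4. On the meta side, C5-C2 is further along than C3-C4 at the transition state of the endo meta path, and C5-C2 is further along than C3-C4 at the transition state of the exo meta path.

And where on the path do these saddle points stand? The transition state is early in all four paths.

What about the two sides of the reaction once the new rings are closed? In rising order of the reaction energy in electronic energy between the separate, relaxed molecules of the two sides at ωB97M-V/def2-TZVP//B3LYP-D3(BJ)/def2-SVP in the gas phase: the exo para path, -32.4 kcal/mol, and the endo para path, -32.3 kcal/mol, and the endo meta path, -32.0 kcal/mol, and the exo meta path, -31.5 kcal/mol, about the same.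

One more column goes on the board, the barriers at the level that produced the geometries. We write down a 2.0 kcal/mol barrier in electronic energy above the separated molecules at B3LYP-D3(BJ)/def2-SVP in the gas phase on the exo para path. Next to it goes a 5.1 kcal/mol barrier in electronic energy above the separated molecules at B3LYP-D3(BJ)/def2-SVP in the gas phase on the endo meta path. Then comes a 3.1 kcal/mol barrier in electronic energy above the separated molecules at B3LYP-D3(BJ)/def2-SVP in the gas phase on the endo para path. The fourth entry is a 4.4 kcal/mol barrier in electronic energy above the separated molecules at B3LYP-D3(BJ)/def2-SVP in the gas phase on the exo meta path.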